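Here is the step on the board: `O=[N+]([O-])c1cccc(-c2cc[c:7](-[c:1]3[n:8][o:6][c:9](=O)[o:4]3)cc2)c1>>O=[C:9]=[O:6].O=[N+]([O-])c1cccc(-c2cc[c:7]([N:8]=[C:1]=[O:4])cc2)c1`. The forecaster thought that the aryl group would slide from C1 to N8 as the ring came apart. The step drawn here, read from left to right, is a loss of carbon dioxide from a dioxazolone to an isocyanate (the Lossen type).

Now read the drawing with me, the way you would with nothing but a pencil. The reactant carries a five-membered ring. Walk round it and you meet C1, N8, O6, C9 and O4. C1 holds the aryl ring through C7, and C9 carries a third oxygen outside the ring. The far phenyl ring bears a nitro group, meta to the link between the two rings. What has to change? C7-N8 forms, while C7-C1, N8-O6 and C9-O4 break. C9 leaves with O6 and its outer oxygen as carbon dioxide, and C1 stays with N8 and O4 in the isocyanate.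

How high should the climb be? The forecaster reasoned that aryl groups would migrate well because the ring could bridge C1 and N8 through its pi system. The forecaster argued that the remote nitro group would slightly reduce the push of the migrating carbon toward nitrogen. It reasoned that two bonds would have to be paid for while the migrating carbon was still only loosely bound to nitrogen. The forecaster concluded with one figure for the barrier.

And the transition state? The forecaster expected C9-O4 to be clearly stretched there, yet still unbroken. It reasoned that C7-N8 would still be long, since the aryl shift should lag behind the ring opening. The forecaster judged that the geometry would lie between reactant and product, with the transition state central.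

Now you can open the calculation, and energy comes first. Barriers are counted from the minimum at the reactant end of the path; unless something else is named they are given in electronic energy, in the gas phase, at ωB97M-V/def2-TZVP//B3LYP-D3(BJ)/def2-SVP. Where does the step end? The calculation arrives at a reaction energy in electronic energy between the minima at the two ends of the path at ωB97M-V/def2-TZVP//B3LYP-D3(BJ)/def2-SVP in the gas phase that comes to -41.3 kcal/mol. And how high is the climb? The barrier in electronic energy above the minimum at the reactant end of the path in the gas phase, always with the saddle point and the minima on both sides as optimised at B3LYP-D3(BJ)/def2-SVP, comes to 42.3 kcal/mol at B3LYP-D3(BJ)/def2-SVP, 37.8 kcal/mol at B3LYP-D3(BJ)/def2-TZVP, 43.0 kcal/mol at ωB97X-D/6-311+G(d,p), 49.3 kcal/mol at ωB97X-D/def2-SVP and 44.9 kcal/mol at ωB97M-V/def2-TZVP. The blind forecast of 37.0 kcal/mol for the barrier in electronic energy above the minimum at the reactant end of the path at ωB97M-V/def2-TZVP//B3LYP-D3(BJ)/def2-SVP in the gas phase came out 7.9 kcal/mol too low. What does a continuum medium do to that climb? Going from the gas phase to the SMD (solvation model based on density) continuum model of acetonitrile at B3LYP-D3(BJ)/def2-SVP, in electronic energy, moves the barrier, counted from the reactant at its lowest located minimum, by 0.9 kcal/mol, which counts as about the same.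

Turn now to the geometry, beginning with the new bond. The optimised structures have C7-N8 at 1.39 Å at the product end of the path and C7-N8 at 2.15 Å at the transition state. The forecast of 2.10 Å for C7-N8 came out 0.05 Å too short, which counts as a hit. Next, take the ring bond between C9 and O4, where the path opens with C9-O4 at 1.38 Å at the reactant end of the path and reaches C9-O4 at 2.11 Å at the transition state. The forecast of 1.80 Å for C9-O4 came out 0.31 Å too short. The ring bond from N8 to O6 has N8-O6 at 1.40 Å at the reactant end of the path and N8-O6 at 1.93 Å at the transition state. The bond that ties the aryl group to the ring has C7-C1 at 1.46 Å at the reactant end of the path and C7-C1 at 1.53 Å at the transition state.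

Lengths alone leave you comparing unlike bonds, so what else can you read? The charges are IAO charges and the bond orders are of Wiberg's kind, in the IAO basis, at B3LYP-D3(BJ)/def2-SVP. Among the charges, look at one ring oxygen, where you find -0.30 e on O4 at the reactant end of the path and -0.46 e on O4 at the transition state. The other ring oxygen shows -0.21 e on O6 at the reactant end of the path and -0.30 e on O6 at the transition state. Two further bonds are worth a look, with a bond order of 1.49 for C1-O4 and a bond order of 1.66 for O6-C9.

How far has each changing bond come? C7-N8 has covered 15% of the way to its product bond order, and C7-C1 has covered 21% of the way to its product bond order. N8-O6 has covered 65% of the way to its product bond order. C9-O4 has covered 79% of the way to its product bond order. As for the sequence, along the path N8-O6 changes before C7-N8. The four forming and breaking bonds have made 45% of their change in bond order on average at the transition state. Where, then, does the saddle point stand? The blind forecast that the transition state would be central holds: the saddle point is central.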